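Student: In `CCCC(N)N=O`, how does the ethyl group get from carbon to nitrogen, and what does the trip cost?

Start with the drawing, `C[CH2:5][CH2:1][CH:7](N)[N:8]=O>>N[CH:7]=[CH2:1].C[CH2:5][N:8]=O`. C7 carries an amino group, a hydrogen and the nitroso nitrogen N8, which is doubly bonded to oxygen. C7 is also joined to the methylene carbon C1. C1 is joined to C5, another methylene carbon, which bears the terminal methyl group. The products are `[CH2:1]=[CH:7]N` and `C[CH2:5][N:8]=O`. To get there, C5-N8 forms. C1-C5 breaks. C7-N8 breaks. C7-C1 rises to a double bond. The four reacting atoms C5, C1, C7 and N8 make up a ring of four atoms at the transition state.

What would one expect from the structures alone? The forecaster reasoned that a saturated carbon should bridge two ends poorly, so the shift should be costly. It reasoned that the amino lone pair on C7 would support positive character there as the nitroso group leaves, and that this would bring the cost down somewhat. The forecaster therefore expected C7-N8 to change before C1-C5. It pictured the transition state as late, with a second stage expected on the descent, in which the bond from C5 to N8 would be completed.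

Now follow the path. Two conventions are needed: barriers are counted from the minimum at the reactant end of the path; unless something else is named they are given in electronic energy, in the gas phase, at B3LYP-D3(BJ)/def2-SVP, and charges are IAO charges and bond orders are Wiberg bond orders in the IAO basis.

On the way up, look at the three distances around the ring and at the energy paid so far: 24% into the stretch of the path in which the bonds change, the electronic energy at B3LYP-D3(BJ)/def2-SVP in the gas phase stands at 52.3 kcal/mol above the minimum at the reactant end of the path; C5-N8 is 2.34 Å long (bond order 0.14), C1-C5 is 2.04 Å long (0.78), C7-N8 is 1.81 Å long (0.67).

Where is the top? For its place on the path, the transition state comes at 44% of the stretch of the path in which the bonds change. On that location, the blind forecast that the transition state would be late does not hold: judged by how far the bond changes have come, the transition state is central. At the top the molecule has a barrier in electronic energy above the minimum at the reactant end of the path at B3LYP-D3(BJ)/def2-SVP in the gas phase that comes to 64.3 kcal/mol. A second level, applied to the same geometries, yields a barrier in electronic energy above the minimum at the reactant end of the path at ωB97M-V/def2-TZVP//B3LYP-D3(BJ)/def2-SVP in the gas phase that comes to 74.7 kcal/mol. As to the height, the blind forecast of 45.0 kcal/mol for the barrier in electronic energy above the minimum at the reactant end of the path at B3LYP-D3(BJ)/def2-SVP in the gas phase lies 19.3 kcal/mol under the calculated value.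

How do the two breaking bonds stand to each other along the way? The calculation marks the midpoint of each: C1-C5 is half changed at 38% of the stretch of the path in which the bonds change, and C7-N8 is half changed at 42% of that stretch. The blind forecast that C7-N8 would change before C1-C5 along the path stays open: the calculation does not settle it.

The new bond has its own midpoint: C5-N8 is half changed at 51% of the stretch of the path in which the bonds change. For the profile as a whole, the blind forecast that the path would run in two stages does not hold: the path has a single stage.

Finally, look near the product end, where the ethyl carbon C5 sits close to N8 and the enamine fragment is moving off: 97% into the stretch of the path in which the bonds change, the electronic energy at B3LYP-D3(BJ)/def2-SVP in the gas phase stands at 29.5 kcal/mol above the minimum at the reactant end of the path; C5-N8 is 1.65 Å long (bond order 0.89), C1-C5 is 2.75 Å long (0.01), C7-N8 is 2.43 Å long (0.06).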